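`[F:1][C:7][F:2].CC[C:8]#[C:6]c1cccc([N+](=O)[O-])c1`

Two bonds have to be made in this step, C7-C8 and C7-C6, and you can find both by reading across the drawing: `[F:1][C:7][F:2].CC[C:8]#[C:6]c1cccc([N+](=O)[O-])c1>>CC[C:8]1=[C:6](c2cccc([N+](=O)[O-])c2)[C@:7]1([F:1])[F:2]`. As drawn, from left to right, this step is an addition of a singlet carbene to an alkyne (a cyclopropene forms). What has to be broken, then? Look across the arrow and you find no bond that disappears altogether. C8-C6 is a triple bond on the left and a double bond on the right, between the same two carbons. So the two new bonds are the whole of what is made, and nothing is lost from the skeleton of either molecule.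

What are the two partners? The smaller one is difluorocarbene, `[F:1][C:7][F:2]`: a single carbon, C7, that holds F1 and F2 and has no other neighbour. The larger one is an alkyne, `CC[C:8]#[C:6]c1cccc([N+](=O)[O-])c1`, and its two triply bonded carbons are C8 and C6. What does each of them carry? C8 carries an ethyl group. C6 carries a benzene ring, and that ring has a nitro group meta to the point where the alkyne is attached. The ethyl group and the nitro group are drawn alike on both sides of the arrow, and so is the benzene ring.

Now, what is new in the product? You get a three-membered ring made of C6, C7 and C8, with the double bond C8-C6 inside it. C7 now bears F1 and F2 and two ring bonds, and each alkyne carbon has become a ring carbon that still holds its own substituent.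

Both barriers are electronic energies in the gas phase, counted from the complex of the two partners, on geometries from B3LYP-D3(BJ)/def2-SVP. Counted from the separated molecules this step's barrier at B3LYP-D3(BJ)/def2-SVP is 1.3 kcal/mol: the two first bind to a complex 5.9 kcal/mol below them, and it is from that complex that the climb to the saddle point starts; so the barriers here count from it. Keep basis-set superposition in mind: with a double-zeta basis, partners that sit close use each other's basis functions, so the complex and the saddle point both come out a few kcal/mol too low relative to the separated molecules. 7.2 kcal/mol at B3LYP-D3(BJ)/def2-SVP, 7.6 kcal/mol at B3LYP-D3(BJ)/def2-TZVP: this step's barrier moves by +0.4 kcal/mol between the two. That move has a median of +0.6 kcal/mol in its class (111 steps computed alike) and runs from 0.0 kcal/mol to +1.1 kcal/mol in eight of ten: this step lies inside that span. In eight of ten or more of these steps the class's median, added to the barrier at B3LYP-D3(BJ)/def2-SVP, gave the barrier at B3LYP-D3(BJ)/def2-TZVP to within 0.6 kcal/mol: on a next step of the class computed alike allow for that much. For this step the sum is 7.8 kcal/mol and the barrier at B3LYP-D3(BJ)/def2-TZVP 7.6 kcal/mol: 0.2 kcal/mol apart, within the allowance; taken as it is, the barrier at B3LYP-D3(BJ)/def2-SVP misses that at B3LYP-D3(BJ)/def2-TZVP by 0.4 kcal/mol; this step is itself among the 111 steps counted.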